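In `CC/[CH:3]=[CH:4]/[CH2:2][O:9][CH:5]=[CH2:8]>>CC[C@@H:3]([CH2:8][CH:5]=[O:9])[CH:4]=[CH2:2]`, C8-C3 forms and O9-C2 breaks. Those two are the whole of what is made and broken, and every other change is one of bond order.

The reactant holds the reacting atoms in one open chain: C3, C4, C2, O9, C5, C8. C3 and C4 share a double bond, and C3 carries the ethyl group. C2 is a methylene group joined to C4 and to the ether oxygen O9. On the other side of O9 stands C5, which shares a double bond with the methylene end C8. C3 and C8 are thus the two ends of the chain, and O9-C2 is the middle one of its five bonds.

C8-C3 forms between the two ends, and O9-C2 breaks in the middle, so the product as drawn is again an open chain, now with a branch at C3. C4-C3 drops to a single bond, and C2-C4 rises to a double bond, which leaves a vinyl group on C3. C8-C5 drops to a single bond, and C5-O9 rises to a double bond, so the vinyl ether end of the reactant becomes an aldehyde, with C5 as its carbonyl carbon. The hydrogens all stay on the atoms that carry them as drawn, and the product is an isomer of the reactant. C3 now bears four different groups: a hydrogen, the ethyl group, the vinyl group through C4, and the methylene C8 that leads to the aldehyde. The product is drawn with one defined configuration at this centre.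

All six bond changes belong to the same step. At its saddle point the reacting atoms form a ring of six atoms, a chair.

Energies are electronic, at B3LYP-D3(BJ)/def2-SVP; the barrier is counted from the minimum at the reactant end of the path; each number in a solvent rests on single points at the gas-phase geometries and is set against the gas phase; 0.5 kcal/mol or less counts as about the same. For this step the calculation finds a barrier of 26.3 kcal/mol in the gas phase. In acetonitrile the conductor-like model lowers the barrier by 0.9 kcal/mol and SMD lowers it by 0.5 kcal/mol: the second counts as about the same as in the gas phase. In toluene the conductor-like model lowers the barrier by 0.4 kcal/mol and SMD lowers it by 0.3 kcal/mol: both count as about the same as in the gas phase. Between the two solvents in the conductor-like model the barrier differs by 0.5 kcal/mol, which counts as about the same. Charges are IAO charges. The labelled atoms are C3, C4, C2, O9, C5 and C8, the six atoms of the chain as drawn: at them C8-C3 forms, O9-C2 breaks, C5-O9 rises to a double bond, C2-C4 rises to a double bond, C8-C5 drops to a single bond and C4-C3 drops to a single bond. At the transition state the labelled atoms bear 0.16 e more charge, signs aside, than at the reactant end of the path. In every 100 steps computed alike whose labelled atoms bear over 0.10 e more charge, signs aside, at the transition state, acetonitrile in the conductor-like model lowers the barrier in 64, raises it in 15 and leaves it about the same in 21: this step belongs to the 64 with the lower barrier; in SMD acetonitrile leaves this step's barrier about the same.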